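`C[CH:1]([C:4](O)=[O:5])[CH:3](NN)[OH:6]`

Notes to self on a pair of fragmentations. The ring comes before anything else: six atoms, running C1, C3, O6, H6, O5, C4 and back to C1. Inside that ring every change takes place. The hydrazinyl member is `C[CH:1]([C:4](O)=[O:5])[CH:3](NN)[OH:6]>>C[CH:1]=[C:4](O)[OH:5].NN[CH:3]=[O:6]`. Reading it off: O5-H6 forms, H6-O6 breaks, C1-C3 breaks. The hydroxyl hydrogen goes over to the carbonyl oxygen of the acid group, and the carbon skeleton is cut between C1 and C3. C3-O6 rises to a double bond, C4-C1 rises to a double bond, C4-O5 drops to a single bond. Out come `CC=C(O)O` and `NNC=O`.

The amino member, `C[CH:1]([C:4](=[O:5])O)[CH:3](N)[OH:6]`, does the same thing and gives `N[CH:3]=[O:6]` as the fragment that carries C3. What is changed is the nitrogen group on C3: a hydrazinyl group in `C[CH:1]([C:4](=[O:5])O)[CH:3]([OH:6])NN`, a plain amino group in the other. C3 is itself a ring atom, it gives up one bond and it holds the oxygen that gives up H6. The extra nitrogen is one atom away from C3, outside the ring.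

Questions to keep open. What does the second nitrogen do to the barrier? Does the cut at C3 change its timing against the hydrogen transfer? Where does the step end in energy?

For the energies, the level is ωB97M-V/def2-TZVP//B3LYP-D3(BJ)/def2-SVP in the gas phase and the energies are given in electronic energy, unless something else is named; a barrier is counted from the minimum at the reactant end of the path. On the barrier, going from the amino member to the hydrazinyl member lowers the barrier in electronic energy above the minimum at the reactant end of the path at ωB97M-V/def2-TZVP//B3LYP-D3(BJ)/def2-SVP in the gas phase by 1.7 kcal/mol, from 33.1 kcal/mol to 31.4 kcal/mol.

Now the saddle points, bond by bond; bond orders are Wiberg bond orders in the IAO basis, at B3LYP-D3(BJ)/def2-SVP. The varied group stands on C3. The bond to ask about at that atom is C1-C3. In the computed structure, at the transition state of the hydrazinyl member, C1-C3 is further along than O5-H6, and C1-C3 is further along than H6-O6 at the transition state of the hydrazinyl member. Turning to the amino member, at the transition state of the amino member, C1-C3 is further along than O5-H6, and C1-C3 is further along than H6-O6 at the transition state of the amino member.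

Next the hydrogen, held between O6 on the C3 side and O5 on the acid side. How do its two bonds stand against each other? By bond order, at the transition state of the hydrazinyl member, H6-O6 and O5-H6 are about equally far along, while in distance H6-O6 at the transition state of the hydrazinyl member, 1.13 Å, is shorter than O5-H6, 1.31 Å. The other member again: H6-O6 and O5-H6 are about equally far along at the transition state of the amino member, and H6-O6 at the transition state of the amino member, 1.14 Å, is shorter than O5-H6, 1.28 Å.

Setting the two saddle points side by side, the two members are about the same in the O5-H6 distance, the H6-O6 distance, the C1-C3 distance, the mean share of their change in bond order that the three forming and breaking bonds have made and the synchronicity, all at the transition state. As for the place along the path, the transition state is central in both members.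

What is left is the end of the step, the two fragments still sitting next to each other. There the reaction energy in electronic energy between the minima at the two ends of the path at ωB97M-V/def2-TZVP//B3LYP-D3(BJ)/def2-SVP in the gas phase for the amino member, 14.6 kcal/mol, is higher than that for the hydrazinyl member, 11.1 kcal/mol.

A last check for later, at the geometry's own level. The hydrazinyl member has a barrier for the hydrazinyl member of 23.8 kcal/mol in electronic energy above the minimum at the reactant end of the path at B3LYP-D3(BJ)/def2-SVP in the gas phase. The amino member has a barrier for the amino member of 25.8 kcal/mol in electronic energy above the minimum at the reactant end of the path at B3LYP-D3(BJ)/def2-SVP in the gas phase.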